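`C[N+:2](C)([O-:4])[CH2:7][CH2:8]C(F)(F)F`

A trifluoromethyl group sits on C8 and two methyl groups sit on N2 in the step as drawn: `C[N+:2](C)([O-:4])[CH2:7][CH2:8]C(F)(F)F>>C[N:2](C)[OH:4].FC(F)(F)[CH:8]=[CH2:7]`. The step drawn here, read from left to right, is a Cope elimination. The left side is a single molecule, an amine oxide, `C[N+:2](C)([O-:4])[CH2:7][CH2:8]C(F)(F)F`. N2 carries a formal positive charge, and O4, bonded to it, carries a formal negative charge. From N2 runs a short carbon chain: C7 is the methylene bonded to nitrogen, and C8 is the methylene next along, holding H8 as one of its two hydrogens. The right side has two neutral molecules. One is a hydroxylamine, `C[N:2](C)[OH:4]`, and its oxygen O4 now carries the former H8. The other is an alkene, `[CH2:7]=[CH:8]C(F)(F)F`, with C7 as its methylene end and C8 as the alkene carbon that holds the trifluoromethyl group. Going through the bonds, H8-O4 is the new bond. H8-C8 is lost, which takes the hydrogen away from the carbon that holds the fluorinated group. C7-N2 breaks as well, and this is the bond that joins the two halves of the starting molecule. C8-C7 rises to a double bond. The formal charges on N2 and O4 are gone from the right side.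

Each reaction energy is the difference between the separate, relaxed molecules of the two sides: what the product side has, less what the reactant side has; the geometries, the harmonic frequencies and the energies all come from one level, B3LYP-D3(BJ)/def2-SVP in the gas phase; the class is one in which one molecule becomes two. This step's reaction energy is 10.2 kcal/mol in electronic energy and 6.3 kcal/mol with zero-point energy: a correction of -3.9 kcal/mol. Every vibration keeps some energy even at absolute zero, its zero-point energy; two molecules made from one have fewer vibrations together than the one had. Leaving the class aside and counting all 8,144 computed steps in which one molecule becomes two, none larger than 24 non-hydrogen atoms, the corrections centre on a median of -3.8 kcal/mol, with four in five between -5.0 kcal/mol and -2.4 kcal/mol; where no class is known, take 3.8 kcal/mol off the electronic reaction energy and keep a margin of 1.4 kcal/mol. In this class by itself 66 steps are counted: a median correction of -4.0 kcal/mol, with four in five from -4.3 kcal/mol to -3.6 kcal/mol; the step told here stands inside that range. The reaction energy with zero-point energy of a further step of this class is estimated by its electronic reaction energy less 4.0 kcal/mol, the margin being 0.4 kcal/mol, that range's farthest reach from its median; it is the correction's spread that the margin measures: how accurate the reaction energy is at this level is another matter. Here the rule by the count of molecules yields 6.4 kcal/mol and the calculation 6.3 kcal/mol: a gap of 0.1 kcal/mol, inside that rule's margin of 1.4 kcal/mol. With the class's median instead, 10.2 kcal/mol less 4.0 kcal/mol makes 6.2 kcal/mol, 0.1 kcal/mol away from the computed 6.3 kcal/mol, inside the class's margin of 0.4 kcal/mol; the two estimates are equally close.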